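Let us start with what goes on the board: the ring `O=C1CC[N+:8](=[CH2:1])[N-:3]1` and the alkyne `CC(C)[C:5]#[C:7]C`. The ring has five atoms, and it carries a carbonyl group. Its N8 bears a formal plus charge and a double bond to the methylene carbon C1, and its N3 bears a formal minus charge, right beside the carbonyl carbon. The alkyne has two different ends: C5 carries an isopropyl group and C7 carries a methyl group. C1 and N3 are the two atoms that reach for the alkyne, and there are two ways to pair them up.

Path 1 pairs them like this: `O=C1CC[N+:8](=[CH2:1])[N-:3]1.CC(C)[C:5]#[C:7]C>>CC(C)[C:5]1=[C:7](C)[CH2:1][N:8]2CCC(=O)[N:3]21`. Here C1-C7 forms and N3-C5 forms. In the product as drawn, the isopropyl group stands on the carbon bonded to N3. Path 2 swaps the pairing: `O=C1CC[N+:8](=[CH2:1])[N-:3]1.CC(C)[C:5]#[C:7]C>>CC(C)[C:5]1=[C:7](C)[N:3]2C(=O)CC[N:8]2[CH2:1]1`. Here C1-C5 forms and N3-C7 forms. In that product, the methyl group stands on the carbon bonded to N3. The two paths share the rest of the change: C1-N8 drops to a single bond, and the triple bond of the alkyne ends as a double bond between C5 and C7. The fork comes down to which alkyne carbon meets C1.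

We have three questions to write down. What does that choice do to the forming bonds at the transition state? How high does each path go? And how do the two products compare in energy?

One convention goes up in the corner of the board. Charges are IAO charges and bond orders are Wiberg bond orders in the IAO basis, at B3LYP-D3(BJ)/def2-SVP.

We walk along path 1 to its saddle point, where two new contacts are in play, C1 to one alkyne carbon and N3 to the other. The optimised structure has 2.15 Å for C1-C7 and 2.40 Å for N3-C5 at the transition state of path 1. Now we do the same walk on path 2, whose optimised structure shows 2.14 Å for C1-C5 and 2.39 Å for N3-C7 at the transition state of path 2. How far along are these structures? The transition state is early in both paths.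

Now the heights, and we need one further convention for them. The setting, unless another is named: electronic energy, ωB97M-V/def2-TZVP//B3LYP-D3(BJ)/def2-SVP, the gas phase, with a barrier measured from the separated molecules. Setting the two saddle points side by side, the barrier in electronic energy above the separated molecules at ωB97M-V/def2-TZVP//B3LYP-D3(BJ)/def2-SVP in the gas phase on path 2, 10.4 kcal/mol, and that on path 1, 10.2 kcal/mol, are about the same. We write the gap beside them: the barrier in electronic energy above the separated molecules at ωB97M-V/def2-TZVP//B3LYP-D3(BJ)/def2-SVP in the gas phase of path 1 and that of path 2 lie 0.2 kcal/mol apart, which counts as about the same. For the verdict, path 1 and path 2 lie too close to name a winner.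

And the two products? The reaction energy in electronic energy between the separate, relaxed molecules of the two sides at ωB97M-V/def2-TZVP//B3LYP-D3(BJ)/def2-SVP in the gas phase on path 2, -58.1 kcal/mol, and that on path 1, -58.4 kcal/mol, are about the same.

Now we turn to the charges at the saddle points, starting with the atoms of the ring. The two paths are about the same in the charge on C1 and the charge on N3, all at the transition state. That leaves the alkyne carbons, where the pairing differs. C7 is the carbon meeting C1 on path 1, and C5 is the carbon meeting C1 on path 2. What do these carbons carry? On path 1 the calculation has -0.10 e on C7 at the transition state of path 1 and 0.00 e on C5. On path 2 it has -0.11 e on C5 at the transition state of path 2 and 0.01 e on C7.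

One last pair of barriers goes on the board: the barrier in electronic energy above the separated molecules at B3LYP-D3(BJ)/def2-SVP in the gas phase on path 2, 5.6 kcal/mol, and that on path 1, 5.2 kcal/mol, are about the same.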